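The ring in which the bonds change at the saddle point of `C1CC1[N+:1](=[CH2:2])[O-:8].N#C[C:4](C#N)=[CH2:5]>>N#C[C:4]1(C#N)[O:8][N:1](C2CC2)[CH2:2][CH2:5]1` holds five atoms: N1, C2, C5, C4 and O8. Three of them come from the nitrone `[CH2:2]=[N+:1]([O-:8])C1CC1`. There N1 bears the cyclopropyl group and a formal positive charge, C2 is the methylene end of the double bond to N1, and O8 is the oxygen with a formal negative charge. The other two atoms come from the alkene `[CH2:5]=[C:4](C#N)C#N`, in which C5 is the unsubstituted methylene end of the double bond and C4 carries both cyano groups. The nitrone thus brings a chain of three atoms, C2, N1 and O8, and the alkene brings a chain of two, C5 and C4.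

The product `N#C[C:4]1(C#N)[CH2:5][CH2:2][N:1](C2CC2)[O:8]1` shows how the ends are paired. The methylene carbon C2 is bonded to the methylene carbon C5, and O8 is bonded to C4, the carbon with the two cyano groups. Two bonds therefore form, C2-C5 and O8-C4. C2-N1, a double bond in the nitrone, drops to a single bond, and C5-C4, a double bond in the alkene, drops to a single bond. N1-O8 is drawn as a single bond on both sides. The product as drawn has a five-membered ring and carries no formal charges. In it N1 has three single bonds, to O8, to C2 and to the cyclopropyl group, and C4 is bonded to O8, to C5 and to both cyano groups. The cyclopropyl ring and the cyano groups stand as drawn on both sides of the arrow. How high is the barrier to this step?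

No structure was relaxed in a solvent: each number there rests on single points at the gas-phase geometries and is set against the gas phase; energies are electronic, at B3LYP-D3(BJ)/def2-SVP, the barrier counted from the complex of the two partners; 0.5 kcal/mol or less counts as about the same. For this step the calculation gives a barrier of 5.8 kcal/mol in the gas phase. In acetonitrile the conductor-like model lowers the barrier by 2.0 kcal/mol and SMD lowers it by 3.0 kcal/mol. In toluene the conductor-like model lowers the barrier by 1.1 kcal/mol and SMD lowers it by 1.6 kcal/mol. Acetonitrile leaves the barrier 0.9 kcal/mol below where toluene leaves it, both in the conductor-like model. Charges are IAO charges. The labelled atoms are N1, C2 and O8 of the nitrone and C4 and C5 of the alkene; at them C2-C5 and O8-C4 form, C2-N1 drops to a single bond and C5-C4 drops to a single bond. The labelled atoms bear 0.12 e less charge, whatever its sign, at the transition state than at the reactant end of the path. Of every 100 steps computed alike whose labelled atoms bear over 0.10 e less charge, signs aside, at the transition state, acetonitrile in the conductor-like model lowers the barrier in 31, leaves it about the same in 36 and raises it in 33: this step is one of the 31 with the lower barrier; in SMD acetonitrile lowers this step's barrier.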